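`O=[C:1]1C(O)(O)C[CH2:2]1.[CH2:5]=[CH2:6]`

Four atoms, C1, C2, C5 and C6, make up the ring in which the bonds change at the saddle point. The whole step is `O=[C:1]1C(O)(O)C[CH2:2]1.[CH2:5]=[CH2:6]>>O=[C:1]1C(O)(O)C[CH2:2][CH2:5][CH2:6]1`. In the ketone `O=[C:1]1C(O)(O)C[CH2:2]1`, C1 is the carbonyl carbon and C2 is the methylene group next to it; both belong to a four-membered carbocycle that also carries a carbon with two hydroxyl groups. The partner `[CH2:5]=[CH2:6]` brings the two methylene carbons C5 and C6. Reading reactant against product, C2-C1 breaks, C6-C1 forms and C2-C5 forms, while C6-C5 drops to a single bond. The two carbons of the alkene are thus inserted between the carbonyl carbon and its former neighbour, and the product `O=C1CCCCC1(O)O` is a six-membered carbocycle with the carbonyl group and the two hydroxyl groups still on adjacent carbons.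

How high does a saddle point of this kind lie? And how does the answer depend on the level at which the energy is evaluated? Only the barrier is at issue here; the saddle point and the minima on both sides were optimised at B3LYP-D3(BJ)/def2-SVP, and every other level is a single point on those structures. A convention is needed before any value: unless something else is named, an energy here is an electronic energy at B3LYP-D3(BJ)/def2-SVP in the gas phase, and a barrier is counted from the separated molecules. The calculation finds a 46.0 kcal/mol barrier in electronic energy above the separated molecules at B3LYP-D3(BJ)/def2-SVP in the gas phase.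

The nearest relative by name comes next, and the result there is a 52.2 kcal/mol barrier in electronic energy above the separated molecules at B3LYP/def2-SVP//B3LYP-D3(BJ)/def2-SVP in the gas phase. Set against the starting value, in electronic energy in the gas phase, the change from B3LYP-D3(BJ)/def2-SVP to B3LYP/def2-SVP//B3LYP-D3(BJ)/def2-SVP raises the barrier, counted from the separated molecules, by 6.3 kcal/mol.

Two further levels remain. One of them yields a 48.8 kcal/mol barrier in electronic energy above the separated molecules at M06-2X/def2-TZVP//B3LYP-D3(BJ)/def2-SVP in the gas phase; in electronic energy in the gas phase, the change from B3LYP-D3(BJ)/def2-SVP to M06-2X/def2-TZVP//B3LYP-D3(BJ)/def2-SVP raises the barrier, counted from the separated molecules, by 2.8 kcal/mol. The other returns a 50.5 kcal/mol barrier in electronic energy above the separated molecules at ωB97M-V/def2-TZVP//B3LYP-D3(BJ)/def2-SVP in the gas phase. For this remaining comparison, in electronic energy in the gas phase, the change from B3LYP-D3(BJ)/def2-SVP to ωB97M-V/def2-TZVP//B3LYP-D3(BJ)/def2-SVP raises the barrier, counted from the separated molecules, by 4.5 kcal/mol.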